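One bond has to be made and none broken in `C/[N:9]=[C:6](\C)[CH-:2][N+:8]#[C:3]c1cccc(Cl)c1>>C[n:9]1[c:6](C)[cH:2][n:8][c:3]1-c1cccc(Cl)c1`: C3-N9 forms. N9 carries a methyl group and is doubly bonded to C6, while C3 carries the chlorophenyl group and is triply bonded to N8. N8 bears the formal positive charge and C2 the formal negative charge. The new bond closes the chain of atoms N9, C6, C2, N8 and C3 into a ring. In the same step C6-N9 drops to a single bond, C2-C6 rises to a double bond and C3-N8 drops to a double bond. The product has a five-membered ring and carries no formal charge. As drawn, from left to right, this step is a ring closure of a C-imidoyl nitrile ylide to an imidazole.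

How high is the saddle point on the way to that ring, and what becomes of its height when the kind of energy, the level of theory or the medium is changed? One saddle point can be quoted as several barriers, all of them correct. A convention comes first. Energies are given in electronic energy at ωB97M-V/def2-TZVP//B3LYP-D3(BJ)/def2-SVP in the gas phase, unless something else is named, and a barrier is counted from the minimum at the reactant end of the path. For the closure of C3-N9, the calculation arrives at a barrier in electronic energy above the minimum at the reactant end of the path at ωB97M-V/def2-TZVP//B3LYP-D3(BJ)/def2-SVP in the gas phase that comes to 2.3 kcal/mol.

Zero-point energy is the first term to enter, and the climb then comes out as a barrier in electronic energy with zero-point energy above the minimum at the reactant end of the path at ωB97M-V/def2-TZVP//B3LYP-D3(BJ)/def2-SVP in the gas phase that comes to 1.9 kcal/mol. Thermal corrections lead on to the enthalpy, where the calculation has a barrier in enthalpy above the minimum at the reactant end of the path at ωB97M-V/def2-TZVP//B3LYP-D3(BJ)/def2-SVP in the gas phase that comes to 1.5 kcal/mol. The quantity that comes next is the one that enters the rate constant of transition state theory: the reversible work of taking the reacting molecule from its starting state to the saddle point at fixed temperature and pressure. For this step it appears as a barrier in free energy (harmonic, 1 atm) above the minimum at the reactant end of the path at ωB97M-V/def2-TZVP//B3LYP-D3(BJ)/def2-SVP in the gas phase that comes to 2.4 kcal/mol. The treatment of the low modes comes next, and the climb is then a barrier in free energy (low modes after Grimme, 1 atm) above the minimum at the reactant end of the path at ωB97M-V/def2-TZVP//B3LYP-D3(BJ)/def2-SVP in the gas phase that comes to 2.3 kcal/mol. The standard state is the last choice among the kinds of energy. Its two entries are a barrier in free energy (harmonic, 1 M) above the minimum at the reactant end of the path at ωB97M-V/def2-TZVP//B3LYP-D3(BJ)/def2-SVP in the gas phase that comes to 2.4 kcal/mol and a barrier in free energy (low modes after Grimme, 1 M) above the minimum at the reactant end of the path at ωB97M-V/def2-TZVP//B3LYP-D3(BJ)/def2-SVP in the gas phase that comes to 2.3 kcal/mol.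

Other levels can be set on one and the same set of structures. Keeping the structures of the saddle point and of the minima on both sides as B3LYP-D3(BJ)/def2-SVP gave them, the barrier in electronic energy above the minimum at the reactant end of the path in the gas phase is 1.3 kcal/mol at B3LYP-D3(BJ)/def2-SVP, 1.8 kcal/mol at B3LYP-D3(BJ)/6-31G(d), 1.6 kcal/mol at M06-2X/6-311+G(d,p) and 2.3 kcal/mol at ωB97M-V/def2-TZVP. Taken one at a time, set against B3LYP-D3(BJ)/def2-SVP, B3LYP-D3(BJ)/6-31G(d)//B3LYP-D3(BJ)/def2-SVP moves the barrier, counted from the minimum at the reactant end of the path, by 0.5 kcal/mol, which counts as about the same, both in electronic energy in the gas phase. Likewise, set against B3LYP-D3(BJ)/def2-SVP, M06-2X/6-311+G(d,p)//B3LYP-D3(BJ)/def2-SVP moves the barrier, counted from the minimum at the reactant end of the path, by 0.3 kcal/mol, which counts as about the same, both in electronic energy in the gas phase.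

The surroundings come last: how far does the barrier move once the molecule is no longer isolated? To begin with, going from the gas phase to the SMD (solvation model based on density) continuum model of toluene at B3LYP-D3(BJ)/def2-SVP, in electronic energy, moves the barrier, counted from the minimum at the reactant end of the path, by 0.6 kcal/mol, which counts as about the same. Next, going from the gas phase to a conductor-like polarizable continuum model of toluene at B3LYP-D3(BJ)/def2-SVP, in electronic energy, moves the barrier, counted from the minimum at the reactant end of the path, by 0.4 kcal/mol, which counts as about the same. Finally, going from the gas phase to a conductor-like polarizable continuum model of acetonitrile at B3LYP-D3(BJ)/def2-SVP, in electronic energy, moves the barrier, counted from the minimum at the reactant end of the path, by 0.8 kcal/mol, which counts as about the same.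

The path ends with a -67.4 kcal/mol reaction energy in electronic energy between the minima at the two ends of the path at ωB97M-V/def2-TZVP//B3LYP-D3(BJ)/def2-SVP in the gas phase. The same closure shows a -60.9 kcal/mol reaction energy in electronic energy between the minima at the two ends of the path at B3LYP-D3(BJ)/def2-SVP in the gas phase.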